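Notes to self on one step: `CCC(=O)[N-:9][N+:8](C)=[CH2:6].CC[C:1]#[CH:5]>>CCC(=O)[N:9]1[N:8](C)[CH2:6][C:1](CC)=[CH:5]1`. On seeing these structures the forecaster reasoned that a three-atom dipole should add across the triple bond and close a ring.

As drawn, from left to right, this step is a 1,3-dipolar cycloaddition of an azomethine imine to an alkyne. Partner A is `[CH2:6]=[N+:8](C)[N-:9]C(=O)CC`, which bears C6, N8 and N9, and partner B is `[CH:5]#[C:1]CC`, which bears C1 and C5. Reading the drawing: C6-C1 and N9-C5 are the two new bonds. C6-N8 drops to a single bond. The triple bond of the alkyne ends as the ring double bond. The product ring has five atoms. N8 carries a methyl group, N9 a propanoyl group, C1 an ethyl group, and C5 a single hydrogen.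

The forecaster reasoned that the acyl group on N9 would pull charge from that nitrogen, so the barrier should be somewhat higher than for a bare azomethine imine. It thought the ethyl group on C1 would make that carbon the more nucleophilic end of the alkyne, which is probably mistaken, as an alkyl group usually makes the far carbon, here C5, the more nucleophilic end. It judged C6 to be the most electrophilic site of the dipole, and it reasoned that C6 should pair with C1. The forecaster concluded that C6-C1 should be the shorter forming bond and that N9-C5 should be the longer one. It also expected an alkyne to give an earlier transition state than an alkene. It reasoned that trading two pi bonds for two sigma bonds would release a great deal of energy, so the transition state should sit on the reactant side. The forecaster concluded that the transition state would be early.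

Now to the calculation. From here on, unless the sentence names something else, read every energy as electronic energy at ωB97M-V/def2-TZVP on geometries from B3LYP-D3(BJ)/def2-SVP in the gas phase and every barrier as measured from the separated molecules. How high is the climb from the two partners? The calculation gives a 14.7 kcal/mol barrier in electronic energy above the separated molecules at ωB97M-V/def2-TZVP//B3LYP-D3(BJ)/def2-SVP in the gas phase. The blind forecast of 18.0 kcal/mol for the barrier in electronic energy above the separated molecules at ωB97M-V/def2-TZVP//B3LYP-D3(BJ)/def2-SVP in the gas phase lies 3.3 kcal/mol over the calculated value. The whole step comes with a reaction energy of -62.9 kcal/mol in electronic energy between the separate, relaxed molecules of the two sides at ωB97M-V/def2-TZVP//B3LYP-D3(BJ)/def2-SVP in the gas phase.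

Next, a look at the frontier orbitals of the separate partners. Partner A has the HOMO of partner A at -6.0 eV at B3LYP-D3(BJ)/def2-SVP and the LUMO of partner A at -1.7 eV at B3LYP-D3(BJ)/def2-SVP. Partner B has the HOMO of partner B at -7.3 eV at B3LYP-D3(BJ)/def2-SVP and the LUMO of partner B at 1.0 eV at B3LYP-D3(BJ)/def2-SVP. The gap from the HOMO of partner B to the LUMO of partner A at B3LYP-D3(BJ)/def2-SVP, 5.5 eV, is smaller than the gap from the HOMO of partner A to the LUMO of partner B at B3LYP-D3(BJ)/def2-SVP, 7.1 eV.

Then the saddle point itself. The path has a single stage, and the optimised structure on it shows a single imaginary frequency of 328i cm-1. Take the carbon-carbon bond: the calculation has a C6-C1 distance of 2.26 Å at the transition state. The forecast of 2.18 Å for C6-C1 is 0.08 Å shorter than the calculated value and counts as a hit. The new bond to nitrogen comes out with an N9-C5 distance of 2.29 Å. The forecast of 2.42 Å for N9-C5 is 0.13 Å longer than the calculated value and counts as a hit. In the finished ring the two bonds have a C6-C1 distance of 1.51 Å at the product end of the path and an N9-C5 distance of 1.40 Å.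

A note for later: bond orders are Wiberg bond orders in the IAO basis and charges are IAO charges, at B3LYP-D3(BJ)/def2-SVP. The transition state shows C6-C1 with a bond order of 0.29 at the transition state and N9-C5 with a bond order of 0.25. In the two bonds that the partners bring with them, it shows C6-N8 with a bond order of 1.44 and C1-C5 with a bond order of 2.54. Between the partners, partner A has given up 0.03 e of charge at the transition state, and partner B has taken up 0.03 e of charge at the transition state. How much of the change is done? C6-C1 stands at 28% of its change in bond order at the transition state, and N9-C5 stands at 21% of its change in bond order. On average the two forming bonds stand at 25% of their change in bond order. The calculation also reports a synchronicity of 0.86 at the transition state. As for where the saddle point sits on the path, the blind forecast that the transition state would be early holds: the transition state is early.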